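Bonds to make and break in `[H]/N=[CH:9]\[C:8](=C)C.C[C:3](=O)[NH2:2]>>C=[C:8](C)[C:3](C)=O.[H]/N=[CH:9]\[NH2:2]`: C3-C8 and N2-C9 form, C8-C9 and C3-N2 break. By its class are meant the steps of two public data sets, computed anew, that share its pattern of bonds formed, broken and changed in order between the same elements.

Two molecules go in, both neutral as drawn. One is `[H]/N=[CH:9]\[C:8](=C)C`, an imine. Its carbon, C9, carries one hydrogen and is double-bonded to a nitrogen that bears a hydrogen of its own. C9 is joined by a single bond to C8, an alkene carbon that carries a methyl group, is double-bonded to a terminal methylene and has no hydrogen on it. The other is `C[C:3]([NH2:2])=O`, acetamide. Its carbonyl carbon, C3, carries a methyl group and the oxygen and also has no hydrogen on it. N2 is the amide nitrogen, with two hydrogens and a single bond to C3. Three of the four reacting atoms are carbon, and N2 is the fourth.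

Each reactant brings one single bond to the exchange: C8-C9 in the imine, C3-N2 in the amide. The ends then join crosswise, C8 to C3 and C9 to N2. The imine double bond at C9, the alkene double bond at C8 and the carbonyl double bond at C3 stand on both sides of the arrow, and no hydrogen moves. At the saddle point the reacting atoms C3, C8, C9 and N2 form a ring of four atoms.

C3 now bears C8 where it bore N2: `C=[C:8](C)[C:3](C)=O` is a ketone, with a methyl group on one side of the carbonyl and the alkene carbon C8 on the other. C9 now bears N2 where it bore C8: `[H]/N=C\N` is formamidine, one carbon with an imine nitrogen and an amino group.

Both barriers are electronic energies in the gas phase, counted from the separated molecules, on geometries from B3LYP-D3(BJ)/def2-SVP. This step's barrier reads 83.6 kcal/mol at M06-2X/def2-TZVP and 85.0 kcal/mol at ωB97M-V/def2-TZVP, a move by +1.4 kcal/mol. Its class, 34 steps computed alike, has a median of +1.3 kcal/mol for that change, with eight of ten from +0.6 kcal/mol to +1.8 kcal/mol: this step lies inside that span. What to allow for on a next step of this class computed alike: 0.7 kcal/mol around the barrier at M06-2X/def2-TZVP with the class's median added, as in eight of ten or more of these steps. This step's own sum, 84.9 kcal/mol, misses its barrier at ωB97M-V/def2-TZVP by 0.1 kcal/mol: within the allowance; taken as it is, the barrier at M06-2X/def2-TZVP misses that at ωB97M-V/def2-TZVP by 1.4 kcal/mol; this step is one of the 34 steps counted.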